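In `CC(C)(C)[C:8]([CH2:2][O:9][CH:7]=[CH2:5])=[CH2:3]` an oxygen atom, O9, links a vinyl group (C7 and C5) to an allyl unit made of C2, C8 and C3, and the central allyl carbon C8 bears a tert-butyl group. The vinyl carbons carry only hydrogen atoms. The product `CC(C)(C)[C:8](=[CH2:2])[CH2:3][CH2:5][CH:7]=[O:9]` is an aldehyde with the same tert-butyl group on C8. Reading one structure against the other, C5-C3 forms and O9-C2 breaks. C7-O9 rises to a double bond, as does C2-C8, while C5-C7 drops to a single bond, and so does C8-C3. The reacting atoms form a ring of six atoms at the transition state, in a chair shape.

The forecaster reasoned that the tert-butyl group on C8 would stay out of the way of the new bond and should change the barrier only a little. It thought that the alkyl group might support some positive character on the allyl part while the carbon-oxygen bond stretches, which would bring the barrier somewhat below that of the unsubstituted ether. The forecaster judged that the unsubstituted vinyl side would give no special help. For the reaction energy, the forecaster argued that trading a carbon-carbon double bond and a carbon-oxygen single bond for a carbonyl group and a carbon-carbon single bond should release much energy.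

A convention comes before any energy: what follows is electronic energy at ωB97M-V/def2-TZVP on geometries from B3LYP-D3(BJ)/def2-SVP in the gas phase wherever nothing else is named, with each barrier counted from the reactant at its lowest located minimum. For this saddle point the calculation gives a barrier of 33.2 kcal/mol in electronic energy above the reactant at its lowest located minimum at ωB97M-V/def2-TZVP//B3LYP-D3(BJ)/def2-SVP in the gas phase. On the height of the climb, the blind forecast of 29.0 kcal/mol for the barrier in electronic energy above the reactant at its lowest located minimum at ωB97M-V/def2-TZVP//B3LYP-D3(BJ)/def2-SVP in the gas phase came out 4.2 kcal/mol too low. The two sides of the equation are separated by a reaction energy in electronic energy between the separate, relaxed molecules of the two sides at ωB97M-V/def2-TZVP//B3LYP-D3(BJ)/def2-SVP in the gas phase that comes to -17.2 kcal/mol. The blind forecast of -20.0 kcal/mol for the reaction energy in electronic energy between the separate, relaxed molecules of the two sides at ωB97M-V/def2-TZVP//B3LYP-D3(BJ)/def2-SVP in the gas phase came out 2.8 kcal/mol too low.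

The starting point of the count is one choice. Counting from the other starting point yields a barrier of 32.1 kcal/mol in electronic energy above the minimum at the reactant end of the path at ωB97M-V/def2-TZVP//B3LYP-D3(BJ)/def2-SVP in the gas phase.

The level of theory is another choice: keeping the structures of the saddle point and of the minima on both sides as B3LYP-D3(BJ)/def2-SVP gave them, the barrier in electronic energy above the reactant at its lowest located minimum in the gas phase is 28.3 kcal/mol at B3LYP-D3(BJ)/def2-SVP, 29.6 kcal/mol at B3LYP/6-31G(d), 33.3 kcal/mol at M06-2X/6-311+G(d,p), 34.0 kcal/mol at M06-2X/def2-TZVP and 33.2 kcal/mol at ωB97M-V/def2-TZVP. Against the geometry's own level, in electronic energy in the gas phase, the change from B3LYP-D3(BJ)/def2-SVP to B3LYP/6-31G(d)//B3LYP-D3(BJ)/def2-SVP raises the barrier, counted from the reactant at its lowest located minimum, by 1.3 kcal/mol. With another functional, in electronic energy in the gas phase, the change from B3LYP-D3(BJ)/def2-SVP to M06-2X/6-311+G(d,p)//B3LYP-D3(BJ)/def2-SVP raises the barrier, counted from the reactant at its lowest located minimum, by 5.1 kcal/mol. With that functional's other basis set, in electronic energy in the gas phase, the change from B3LYP-D3(BJ)/def2-SVP to M06-2X/def2-TZVP//B3LYP-D3(BJ)/def2-SVP raises the barrier, counted from the reactant at its lowest located minimum, by 5.7 kcal/mol.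

The medium comes last. For toluene, going from the gas phase to a conductor-like polarizable continuum model of toluene at B3LYP-D3(BJ)/def2-SVP, in electronic energy, moves the barrier, counted from the reactant at its lowest located minimum, by 0.9 kcal/mol, which counts as about the same, and going from the gas phase to the SMD (solvation model based on density) continuum model of toluene at B3LYP-D3(BJ)/def2-SVP, in electronic energy, moves the barrier, counted from the reactant at its lowest located minimum, by 0.9 kcal/mol, which counts as about the same. For acetonitrile, going from the gas phase to a conductor-like polarizable continuum model of acetonitrile at B3LYP-D3(BJ)/def2-SVP, in electronic energy, lowers the barrier, counted from the reactant at its lowest located minimum, by 1.7 kcal/mol, and going from the gas phase to the SMD (solvation model based on density) continuum model of acetonitrile at B3LYP-D3(BJ)/def2-SVP, in electronic energy, lowers the barrier, counted from the reactant at its lowest located minimum, by 1.5 kcal/mol.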